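The bonds to make and break carry their atom labels in the reaction as drawn: `O=c1o[cH:5][cH:2][cH:4][c:3]1Cl.O=[N+]([O-])c1ccc([C:1]#[CH:8])cc1>>O=C1O[C@@H:5]2[CH:2]=[CH:4][C@@:3]1(Cl)[C:1](c1ccc([N+](=O)[O-])cc1)=[CH:8]2`. As drawn, from left to right, this step is a Diels-Alder reaction of a 2-pyrone with an alkyne.

Two bonds form, C3-C1 and C5-C8, and no bond breaks. Each new bond joins a ring carbon of the pyrone to a carbon of the alkyne. The remaining changes lie in bonds that stay in place. Read with alternating bonds, the pyrone has double bonds at C2-C5 and C3-C4 and a single bond at C4-C2. On the product side, C2-C5 drops to a single bond, C3-C4 drops to a single bond, and C4-C2 rises to a double bond. C1-C8, a triple bond in the alkyne, drops to a double bond.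

The pyrone is a six-membered lactone ring made of one ring oxygen, one carbonyl carbon and four further carbons, one of which bears a chlorine. That chlorine stands on C3, which is also bonded to the carbonyl carbon. C5 is bonded to the ring oxygen and carries a hydrogen. The alkyne is a terminal one: C8 carries a hydrogen, and C1 carries a benzene ring with a nitro group para to the alkyne.

The product is a single bridged bicyclic molecule with C3 and C5 as its bridgeheads. Three bridges of two atoms each run between them: C4 and C2; C1 and C8; and the carbonyl carbon with the ring oxygen. C3 now holds the chlorine, the carbonyl carbon, C4 and C1. C5 holds the ring oxygen, a hydrogen, C2 and C8.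

Each reaction energy is taken between the separate, relaxed molecules of the two sides; both levels are run on one set of geometries, from B3LYP-D3(BJ)/def2-SVP; the comparison is of electronic energies in the gas phase. This step's reaction energy is -33.9 kcal/mol at B3LYP-D3(BJ)/def2-SVP and -36.6 kcal/mol at ωB97M-V/def2-TZVP, a shift of -2.7 kcal/mol. Within the class, over 389 counted steps, the median shift is -2.1 kcal/mol and eight of ten fall between -3.2 kcal/mol and -1.2 kcal/mol; this step, one of those counted, lies inside that span. As to a further step of the class, the reaction energy at ωB97M-V/def2-TZVP is estimated as the one at B3LYP-D3(BJ)/def2-SVP less 2.1 kcal/mol, give or take 1.1 kcal/mol (how far the span above reaches from its median); it is the shift's spread that the margin measures: how near either level comes to the true value is another matter. On this step: -33.9 kcal/mol less 2.1 kcal/mol gives -36.0 kcal/mol, where ωB97M-V/def2-TZVP gives -36.6 kcal/mol, 0.6 kcal/mol away, inside the margin.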